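`C[Si](C)(C)[N:7]=[N+:4]=[N-:9].C/[CH:5]=[CH:6]/C=O>>C[Si](C)(C)[N:7]1[N:4]=[N:9][C@@H:5](C)[C@@H:6]1C=O`

`CC(C)(C)[N:7]=[N+:4]=[N-:9].C/[CH:5]=[CH:6]/C=O>>CC(C)(C)[N:7]1[N:4]=[N:9][C@H:5](C)[C@H:6]1C=O`

The pair shown is made of two reactions of a single class: each time, from left to right as drawn, a 1,3-dipolar cycloaddition of an azide to an alkene.

The trimethylsilyl member and the tert-butyl member share one alkene, with a methyl group on C5, a formyl group on C6 and the double bond C6-C5, and one azide chain, N7, N4 and N9 in a row, with a positive formal charge on N4 and a negative one on N9. The left-hand side of each reaction holds two separate molecules, the azide and the alkene. The right-hand side holds one molecule with a ring of five atoms: N7, N4, N9, C5 and C6. That ring has two bonds absent from the left-hand side: the new bond N7-C6 and the new bond N9-C5. No bond is broken outright: N7-N4 drops to a single bond, C6-C5 drops to a single bond, and the formal charges on N4 and N9 are gone. The one changed group stands on N7, bonded through silicon in the trimethylsilyl member and through a quaternary carbon in the tert-butyl member. On the left-hand side it sits on the end nitrogen of the azide chain, N7. On the right-hand side it sits on that same atom, now a ring nitrogen carrying the new bond N7-C6.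

The four numbers rest on the structures optimised at B3LYP-D3(BJ)/def2-SVP; the reaction energies compared are electronic ones, for the gas phase; which member has the lower, that is the more negative, reaction energy is said only for differences above 1.0 kcal/mol; right-hand side less left-hand side, taken between the separate, relaxed molecules of the two sides: that is either member's reaction energy.

For the reaction energy at M06-2X/def2-TZVP the calculation returns -17.1 kcal/mol for the trimethylsilyl member and -23.3 kcal/mol for the tert-butyl member; the difference comes to 6.2 kcal/mol, and the lower value belongs to the tert-butyl member.

The reaction energies at ωB97M-V/def2-TZVP are -20.7 kcal/mol (the trimethylsilyl member) and -26.8 kcal/mol (the tert-butyl member); the tert-butyl member's reaction energy is the lower of the two, by 6.1 kcal/mol.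

The tert-butyl member's reaction energy less the trimethylsilyl member's equals the energy of an exchange on paper, in which the tert-butyl member's reaction runs forwards and the trimethylsilyl member's backwards.

Putting ωB97M-V/def2-TZVP in place of M06-2X/def2-TZVP shifts the trimethylsilyl member's reaction energy by -3.6 kcal/mol and the tert-butyl member's by -3.5 kcal/mol; the difference was -6.2 kcal/mol and becomes -6.1 kcal/mol: a change of 0.1 kcal/mol.

For 837 counted pairs from 758 reactions of the class, the median shift of a reaction energy is 3.3 kcal/mol in size, the median change of a difference 0.2 kcal/mol; eight in ten differences change by 0.4 kcal/mol or less; a lower member can be named at M06-2X/def2-TZVP in 538 pairs: at ωB97M-V/def2-TZVP the same member is lower in 514, the other in none, and the call is too close in 24; the pairs counted for the class include this pair.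

Given a further pair from this class, the difference at M06-2X/def2-TZVP serves as the estimate at ωB97M-V/def2-TZVP, to within 0.4 kcal/mol eight times out of ten; the ranking is kept in 514 of 538 ranked pairs; for a single reaction energy the median shift is 3.3 kcal/mol: at least twice a difference's 0.2 kcal/mol; the counts compare one setting with the other and give no verdict on either level.

Held against that rule, this pair's difference changes by 0.1 kcal/mol, within the rule's 0.4 kcal/mol; the tert-butyl member stays the lower member, at M06-2X/def2-TZVP and at ωB97M-V/def2-TZVP.

How often such an estimate holds was counted on some computed cases of the class; for further cases it may hold less often.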